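Notes to self, start from the drawing: `COC[C:10]#[N+:6][CH-:9][CH:1]=[C:8](C)[CH3:4]>>COC/[CH:10]=[N:6]/[CH:9]=[CH:1]\[C:8](C)=[CH2:4]`. On the nitrile carbon C10 sits a methoxymethyl group, and C10 carries no hydrogen in the reactant. N6 next to it bears the formal plus charge, and C9 bears the formal minus charge and one hydrogen. C9 is joined to C1, and C1 is double-bonded to C8. C8 carries two methyl groups, and C4 is the one that gives up a hydrogen. As drawn, from left to right, this step is a [1,6] shift of hydrogen from a methyl group, cis to the dipole on the far carbon of the vinyl group, to the nitrile carbon of a C-vinyl nitrile ylide, giving a 2-azatriene. H4 passes from C4 to C10: the H4-C4 bond breaks and the H4-C10 bond forms. C4 ends up as a terminal methylene carbon, and C4-C8 rises to a double bond. C8-C1 drops to a single bond, and C1-C9 rises to a double bond. At the other end of the chain, the triple bond between carbon and nitrogen becomes a double bond, and C10 now bears the former H4 and the methoxymethyl group. The formal charges on N6 and C9 are gone in the product. Nothing was optimised in a solvent model: the gas-phase geometries are kept, and the energy in such a model is computed on them as they are; one level serves throughout, B3LYP-D3(BJ)/def2-SVP, and the energies are electronic; the zero of every barrier is the reactant at its lowest located minimum. In the gas phase this step's barrier is 13.3 kcal/mol; in a conductor-like polarizable continuum model of toluene it is 14.0 kcal/mol; that makes a shift of +0.7 kcal/mol. In the class as counted, 166 steps, the shift of the barrier has +0.6 kcal/mol as its median and +0.4 kcal/mol to +0.8 kcal/mol as the span of eight in ten; this step, itself counted, lies within that span. With a further step of the class in view, add 0.6 kcal/mol to the value in the gas phase, and the result estimates that step's barrier in the conductor-like model of toluene; the margin on that is 0.2 kcal/mol (so far does the span reach from its median); the margin tells how well the one medium's barrier can stand in for the other's, nothing on the continuum model's accuracy. For the step at hand, 13.3 kcal/mol plus 0.6 kcal/mol gives 13.9 kcal/mol, and the calculation in the conductor-like model of toluene has 14.0 kcal/mol, a distance of 0.1 kcal/mol, inside the margin; had nothing been added, 0.7 kcal/mol would lie between the two.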